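`C1CC1[c:6]1[n:7][n:4][cH:1][n:5][n:9]1.[CH:8]#[CH:2]`

The one position that varies here is the group on C6 of a six-membered ring of four nitrogens and two carbons, and four groups are tried there: cyclopropyl in `c1nnc(C2CC2)nn1`, cyclobutyl in `c1nnc(C2CCC2)nn1`, 1,3-dioxolan-2-yl in `c1nnc(C2OCCO2)nn1` and oxazol-2-yl in `c1nnc(-c2ncco2)nn1`. What happens to such a ring when it meets the alkyne `C#C`?

The cyclopropyl member, drawn with its labels, stands for all four: `C1CC1[c:6]1[n:7][n:4][cH:1][n:5][n:9]1.[CH:8]#[CH:2]>>C1CC1[C@@:6]12[N:7]=[N:4][C@@H:1]([N:5]=[N:9]1)[CH:8]=[CH:2]2`. Two bonds form, C1-C8 and C6-C2, and they join the two ring carbons to the two alkyne carbons. Nothing is drawn as breaking. C1-N5, C1-N4, N9-C6 and N7-C6 each drop to a single bond, N5-N9 and N4-N7 each rise to a double bond, and the triple bond of the alkyne is drawn double in the product. The result is a bicycle whose bridgeheads, C1 and C6, are linked by three bridges of two atoms each.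

Where does the variation sit? The group hangs directly on C6, one of the two carbons that take up a new bond, while C1 carries hydrogen in every member. As drawn, the groups fall into two pairs. Cyclopropyl and cyclobutyl are saturated rings of carbon alone. In the other pair the ring holds oxygen, and the atom attached to the reacting ring is bonded to two heteroatoms: two oxygens in 1,3-dioxolan-2-yl, one oxygen and one nitrogen in oxazol-2-yl. Within this pair, the 1,3-dioxolan-2-yl ring is saturated and the oxazol-2-yl ring is unsaturated.

How high is the climb to the transition state? The level is ωB97M-V/def2-TZVP//B3LYP-D3(BJ)/def2-SVP in the gas phase, the energies are given in electronic energy and a barrier is counted from the separated molecules, unless something else is named. In the calculation, in rising order of the barrier in electronic energy above the separated molecules at ωB97M-V/def2-TZVP//B3LYP-D3(BJ)/def2-SVP in the gas phase: the 1,3-dioxolan-2-yl member, 15.4 kcal/mol, and the oxazol-2-yl member, 15.6 kcal/mol, about the same; the cyclobutyl member, 17.2 kcal/mol, and the cyclopropyl member, 18.1 kcal/mol, about the same. The series covers a range of 2.7 kcal/mol between the lowest and the highest value of the barrier in electronic energy above the separated molecules at ωB97M-V/def2-TZVP//B3LYP-D3(BJ)/def2-SVP in the gas phase in the series.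

What does the transition state look like at that height? Bond orders are Wiberg bond orders in the IAO basis, at B3LYP-D3(BJ)/def2-SVP. The transition state is early in all four members. For the two all-carbon rings, the two forming bonds have made 32% of their change in bond order on average at the transition state of the cyclopropyl member, and the two forming bonds have made 31% of their change in bond order on average at the transition state of the cyclobutyl member. For the two rings with oxygen, the two forming bonds have made 31% of their change in bond order on average at the transition state of the 1,3-dioxolan-2-yl member, and the two forming bonds have made 31% of their change in bond order on average at the transition state of the oxazol-2-yl member.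

Do C1-C8 and C6-C2 stand at equal length there? C1-C8 at the transition state of the cyclopropyl member, 2.12 Å, is shorter than C6-C2, 2.20 Å, and C6-C2 at the transition state of the cyclobutyl member, 2.19 Å, is longer than C1-C8, 2.15 Å. In the optimised structures of the other pair, C1-C8 at the transition state of the 1,3-dioxolan-2-yl member, 2.15 Å, is shorter than C6-C2, 2.19 Å, and C1-C8 at the transition state of the oxazol-2-yl member, 2.15 Å, is shorter than C6-C2, 2.21 Å.

How evenly do the two bonds progress? C1-C8 and C6-C2 are about equally far along at the transition state of the cyclopropyl member, with a synchronicity of 0.94 at the transition state of the cyclopropyl member. The oxazol-2-yl member comes out with a synchronicity of 0.94 at the transition state of the oxazol-2-yl member, and C1-C8 and C6-C2 are about equally far along at the transition state of the oxazol-2-yl member. The two remaining members have a synchronicity of 0.97 at the transition state of the cyclobutyl member and a synchronicity of 0.96 at the transition state of the 1,3-dioxolan-2-yl member.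

Now the other end of the path, the bicyclic products such as `c1coc([C@]23C=C[C@H](N=N2)N=N3)n1`. Computed for the whole step, in rising order of the reaction energy in electronic energy between the separate, relaxed molecules of the two sides at ωB97M-V/def2-TZVP//B3LYP-D3(BJ)/def2-SVP in the gas phase: the oxazol-2-yl member, -43.7 kcal/mol, and the 1,3-dioxolan-2-yl member, -42.7 kcal/mol, about the same; the cyclobutyl member, -40.5 kcal/mol; the cyclopropyl member, -38.4 kcal/mol.

Does the reaction energy go along with the barrier here?

Among the four members, in every pair that differs in both, the lower barrier in electronic energy above the separated molecules at ωB97M-V/def2-TZVP//B3LYP-D3(BJ)/def2-SVP in the gas phase goes with the lower reaction energy between the separate, relaxed molecules of the two sides.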